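Start from the drawing, with the groups on and next to the reacting atoms: `CC(C)(C)[C:9]1=[CH:7][CH:10]=[CH:4][CH2:1][S:3](=O)(=O)[CH2:5]1>>CC(C)(C)[C:9](/[CH:7]=[CH:10]\[CH:4]=[CH2:1])=[CH2:5].O=[S:3]=O`. As drawn, from left to right, this step is a cheletropic loss of sulfur dioxide from a 2,7-dihydrothiepine 1,1-dioxide to a hexa-1,3,5-triene whose middle double bond is cis along the chain. S3 is a sulfone sulfur with two oxygens, and it sits in a seven-membered ring between two methylene carbons, C1 and C5. C1 is bonded to C4, which carries one hydrogen. C5 is bonded to C9, which carries the tert-butyl group and no hydrogen. Inside the ring, C9 is double-bonded to C7 and C4 to C10, with a single bond joining C7 and C10. Two bonds break, C1-S3 and C5-S3, and S3 leaves with both oxygens as sulfur dioxide. On the carbon skeleton, C1-C4, C10-C7 and C9-C5 each rise to a double bond, and C4-C10 and C7-C9 each drop to a single bond. C1 and C5 become the two ends of the open chain. All barriers rest on electronic energies from B3LYP-D3(BJ)/def2-SVP; every structure stays as optimised in the gas phase; a solvent model changes the energy alone; each barrier stands above the reactant at its lowest located minimum. From the gas phase to a conductor-like polarizable continuum model of toluene this step's barrier goes from 20.2 kcal/mol to 20.9 kcal/mol; the shift with the change of medium is +0.7 kcal/mol. Looking at all 137 counted steps of this class, a median shift of +0.6 kcal/mol is found, and a span of +0.1 kcal/mol to +0.8 kcal/mol for eight of ten; this step, itself counted, lies within that span. As for a further step of this class, the estimate of the barrier in the conductor-like model of toluene is the value in the gas phase plus 0.6 kcal/mol, plus or minus 0.5 kcal/mol, the span's greatest distance from the median; what the margin covers is the shift's spread among the counted steps, not a model's error; the margin of this class is larger than half of its median shift (0.5 kcal/mol against 0.6 kcal/mol): in eight of ten counted steps the barrier shifts the same way, by +0.1 kcal/mol at one end and +0.8 kcal/mol at the other. On the present step 20.2 kcal/mol plus 0.6 kcal/mol comes out at 20.8 kcal/mol, and the calculation in the conductor-like model of toluene has 20.9 kcal/mol; the two lie 0.1 kcal/mol apart, inside the margin; with nothing added the gap would be 0.7 kcal/mol. With the geometries unchanged, a better level, ωB97M-V/def2-TZVP, gives this step a gas-phase barrier of 37.3 kcal/mol.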